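What exactly do we mean by the barrier of this step, and how high is it?

Begin with the drawing: `C[N+:8](=[CH2:5])[N-:3]C(=O)C(F)(F)F.FC(F)(F)C[C:9]#[CH:2]>>C[N:8]1[CH2:5][CH:2]=[C:9](CC(F)(F)F)[N:3]1C(=O)C(F)(F)F`. N3 bears the trifluoroacetyl group and a formal negative charge. N8 bears a methyl group and a formal positive charge, and it is double-bonded to the methylene carbon C5. In the other molecule a triple bond joins C2, which keeps its hydrogen, to C9, which carries the trifluoroethyl group. Two bonds form, C5-C2 and N3-C9. C5-N8 drops to a single bond. The product holds a five-membered ring. C2-C9 is drawn there as a double bond.

As drawn, from left to right, this step is a 1,3-dipolar cycloaddition of an azomethine imine to an alkyne.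

Before any calculation, what might the structures promise? The forecaster reasoned that the trifluoroacetyl group would spread the negative charge on N3, and that this would make the dipole a poorer nucleophilic partner. It reasoned that the trifluoroethyl group would activate the alkyne only weakly. The forecaster expected the bending of both components to cost energy as well, mistakenly taking both to be linear; only the alkyne is, and the azomethine imine is already bent at N8. The forecaster argued that two strong sigma bonds would be gained at the cost of one alkyne pi bond and the weak pi bond of the dipole. It judged that losing the charge separation would favour the product.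

Now to your question. One saddle point can be quoted as several numbers, and we start from one convention: the level is ωB97M-V/def2-TZVP//B3LYP-D3(BJ)/def2-SVP in the gas phase, the energies are given in electronic energy and a barrier is counted from the separated molecules, unless something else is named. The calculation then gives a barrier that comes to 14.0 kcal/mol above the separated molecules, in electronic energy at ωB97M-V/def2-TZVP//B3LYP-D3(BJ)/def2-SVP in the gas phase. On the height of this climb, the blind forecast of 17.0 kcal/mol for the barrier in electronic energy above the separated molecules at ωB97M-V/def2-TZVP//B3LYP-D3(BJ)/def2-SVP in the gas phase lies 3.0 kcal/mol over the calculated value.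

Next, let the level of theory vary while the structures stay put. Keeping the structures of the saddle point and of the minima on both sides as B3LYP-D3(BJ)/def2-SVP gave them, the barrier in electronic energy above the separated molecules in the gas phase is 7.8 kcal/mol at B3LYP-D3(BJ)/def2-SVP, 11.2 kcal/mol at M06-2X/6-31G(d), 12.0 kcal/mol at PBE0-D3(BJ)/def2-TZVP and 14.0 kcal/mol at ωB97M-V/def2-TZVP. Taking the geometry's own level as the reference, from B3LYP-D3(BJ)/def2-SVP to M06-2X/6-31G(d)//B3LYP-D3(BJ)/def2-SVP the barrier, counted from the separated molecules, rises by 3.4 kcal/mol; both barriers are in electronic energy in the gas phase. Likewise, from B3LYP-D3(BJ)/def2-SVP to PBE0-D3(BJ)/def2-TZVP//B3LYP-D3(BJ)/def2-SVP the barrier, counted from the separated molecules, rises by 4.2 kcal/mol; both barriers are in electronic energy in the gas phase.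

Finally, where does the step lead? The path ends with a reaction energy of -64.4 kcal/mol between the minima at the two ends of the path, in electronic energy at ωB97M-V/def2-TZVP//B3LYP-D3(BJ)/def2-SVP in the gas phase. The geometry's own level gives a reaction energy of -63.3 kcal/mol between the minima at the two ends of the path, in electronic energy at B3LYP-D3(BJ)/def2-SVP in the gas phase. The separated species show a reaction energy of -61.0 kcal/mol between the separate, relaxed molecules of the two sides, in electronic energy at ωB97M-V/def2-TZVP//B3LYP-D3(BJ)/def2-SVP in the gas phase. The blind forecast of -45.0 kcal/mol for the reaction energy in electronic energy between the separate, relaxed molecules of the two sides at ωB97M-V/def2-TZVP//B3LYP-D3(BJ)/def2-SVP in the gas phase lies 16.0 kcal/mol over the calculated value.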